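The bonds that have to be made and broken stand in the reaction as drawn: `CC(C)(C)[C:5]1=[CH:2][C@@H:7]2[O:9][C:8](=O)[C@@:11]1(C(F)(F)F)[CH:3]=[CH:4]2>>O=[C:8]=[O:9].CC(C)(C)[c:5]1[c:11](C(F)(F)F)[cH:3][cH:4][cH:7][cH:2]1`. As drawn, from left to right, this step is a retro-Diels-Alder loss of carbon dioxide from the bicyclic adduct of a 2-pyrone and an alkyne. Two bonds break, C11-C8 and C7-O9, and no pair of atoms that is unbonded in the reactant becomes bonded.

The reactant is a single molecule with two bridgehead carbons, C7 and C11, joined by three bridges of two atoms each. One bridge runs through C2 and C5, with C5-C2 drawn as a double bond. A second runs through C4 and C3, with C3-C4 also drawn as a double bond. The third is the lactone bridge, in which O9 is bonded to C7 and C8 is bonded to C11. C8 is a carbonyl carbon, with a double bond to an oxygen that carries no label, and that bond stands outside the list of changes. Any two bridges make a six-membered ring with the bridgeheads, and the ring of C7, C2, C5, C11, C3 and C4 is all carbon. C7 bears one hydrogen. C11 bears none: its neighbours are C3, C5, C8 and the carbon of the trifluoromethyl group. C5, directly bonded to C11, bears the tert-butyl group, and C2, C3 and C4 bear one hydrogen each.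

With C11-C8 and C7-O9 broken, O9 and C8 stay bonded to each other and O9-C8 rises to a double bond, so C8 now has two double bonds to oxygen in a molecule of carbon dioxide. The all-carbon ring is the new benzene ring: C11-C3, C11-C5, C4-C7 and C7-C2 gain double-bond character, and C3-C4 and C5-C2 become bonds of the same ring. On this ring C5 carries the tert-butyl group, the neighbouring C11 carries the trifluoromethyl group, and the other four carbons carry one hydrogen each.

Both barriers count from the reactant at its lowest located minimum, at B3LYP-D3(BJ)/def2-SVP, with geometries and harmonic frequencies of that level, as an ideal gas at 298.15 K and 1 atm; in this class one molecule passes through the saddle point. From electronic to Gibbs free energy a barrier adds three changes: zero-point energy, thermal enthalpy, and entropy times minus the temperature. In electronic energy 14.2 kcal/mol, in free energy 12.4 kcal/mol: this reaction's correction comes to -1.8 kcal/mol. One molecule keeps its translation and nearly all its rotation: the entropy term alone comes to -0.3 kcal/mol. In the 163 reactions counted for this class the median correction is -1.9 kcal/mol, four in five from -2.2 kcal/mol to -1.5 kcal/mol; here it lies inside that range. Among these reactions a correction of -1.9 kcal/mol brought the electronic barrier to the one in free energy, within a margin of 0.4 kcal/mol, in at least four cases in five. For this reaction the median correction gives 12.3 kcal/mol, the computed barrier 12.4 kcal/mol: a gap of 0.1 kcal/mol, inside the margin.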